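Here is the step, `c1cccc(O[C@@H](CC2C[N:8](CCC[CH2:7][Br:3])C2)c2ccc(Cl)c(F)c2)c1Cl>>Clc1ccccc1O[C@H](c1cc(c(cc1)Cl)F)CC1C[N+:8]2(C1)[CH2:7]CCC2.[Br-:3]`: how high is its barrier, and how long are the two changing bonds at the saddle point?

The forecaster pictured the lone pair of N8 attacking C7 from the back and expelling bromide. Read left to right, the step is a cyclisation in which an amine expels bromide from its own chain. Look at the drawing with that in mind. N8 sits in a four-membered ring and carries a chain of four carbons, and the terminal carbon of that chain, C7, bears the bromine. The N8-C7 bond forms and the C7-Br3 bond breaks, which closes a five-membered ring and gives N8 a positive formal charge.

Now let us follow the forecaster's thinking on the energy. The forecaster reasoned that a neutral molecule would become a separated cation and anion, with nothing in the gas phase to support the developing charges. The forecaster concluded that this should be the main reason for the barrier. The forecaster thought the tether would help, because little entropy should be lost. The forecaster expected the nitrogen of the four-membered ring to be a slightly poorer nucleophile than an open-chain amine, which is probably mistaken, as such a tied-back nitrogen is usually at least as nucleophilic. The forecaster judged primary bromide a good leaving group and the tertiary amine a decent nucleophile. The forecaster inferred one figure for the barrier from these points.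

The two lengths came from the same thinking. The forecaster expected C7-Br3 to be stretched well beyond its normal length, because the ionic separation should be well advanced. The forecaster expected N8-C7 to stay longer than its final value, because the ring constraint should keep it from being shorter.

Let us turn to the calculation, taking the bonds and then the energies. A neural network potential named OrbMol v2 gave coordinates and energies. Barriers count from the minimum on the reactant side, in gas-phase free energy (298 K and 1 atm, Grimme's treatment of low modes).

The carbon-bromine bond has C7-Br3 of length 1.96 Å at the path's start. Next comes a C7-Br3 distance of 2.50 Å in the transition state, and the guess of 2.50 Å for C7-Br3 came out right to the printed digit. The bond between nitrogen and carbon shows N8-C7 of length 2.03 Å at the saddle point, and the guess of 2.10 Å for N8-C7 lay 0.07 Å too long. Beside that stands an N8-C7 distance of 1.49 Å at the product end of the path.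

You may also like to see how much bonding each partner keeps. Bond orders are of Wiberg's kind, by GFN2-xTB. The two bonds carry a bond order of 0.33 for N8-C7 in the transition state and a bond order of 0.55 for C7-Br3.

Now the energies. The step has a reaction energy of -4.1 kcal/mol, from the first minimum to the last, with the products still together as an ion pair. As for the height you asked about, this step shows a barrier of 22.4 kcal/mol, and the blind forecast of 23.0 kcal/mol for the barrier proved 0.6 kcal/mol too high. The barrier comes from a single initial conformer. The potential was fitted to ωB97M-V with def2-TZVPD.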